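`FC(F)(F)[C:5]#[N+:1][O-:8].COC(=O)[C:6]1=[CH:9]CCC1=O`

Five atoms make up the ring in which the bonds change: C5, N1 and O8 from one molecule, C6 and C9 from the other. The first molecule is `[O-:8][N+:1]#[C:5]C(F)(F)F`. Its C5 carries the trifluoromethyl group and is drawn with a triple bond to N1; N1 bears a formal positive charge and is bonded to O8, which bears a formal negative charge. The second molecule is `COC(=O)[C:6]1=[CH:9]CCC1=O`, a ketone with five carbons in its ring. There, C6 carries the methyl ester group and stands next to the ketone carbon, and a double bond joins C6 to C9, which carries one hydrogen.

The step drawn here, read from left to right, is a 1,3-dipolar cycloaddition of a nitrile oxide to an alkene.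

Which end of the one molecule meets which end of the other? The product, `COC(=O)[C@@:6]12[O:8][N:1]=[C:5](C(F)(F)F)[C@@H:9]1CCC2=O`, settles that as drawn. C5 is bonded to C9, the ring carbon with the hydrogen, and O8 is bonded to C6, the ring carbon with the ester group. So two bonds form, C5-C9 and O8-C6. C9-C6 drops to a single bond. C5-N1, a triple bond on the left of the arrow, is drawn as a double bond on the right. The new ring holds C5, N1, O8, C6 and C9, and it shares the C9-C6 bond with the ring of the ketone. The trifluoromethyl group stays on C5, and the ester group stays on C6.

What the drawings leave open is the path between the two sides of the arrow, and from here on it takes energies and bond orders. Energies are given in electronic energy at B3LYP-D3(BJ)/def2-SVP in the gas phase, unless something else is named, and a barrier is counted from the complex of the two partners. The bond orders are of Wiberg's kind, in the IAO basis.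

How far apart do C5 and C9 stand at a point on this path, and O8 and C6? In the calculation, 25% into the stretch of the path in which the bonds change, the electronic energy at B3LYP-D3(BJ)/def2-SVP in the gas phase stands at 13.2 kcal/mol above the complex of the two partners; C5-C9 is 2.15 Å long (bond order 0.28), O8-C6 is 2.53 Å long (0.13).

Where on the path does the transition state lie? The transition state comes at 29% of the stretch of the path in which the bonds change. Judged by how far the bond changes have come, the transition state is early.

How high is that transition state? The calculation finds a barrier of 13.4 kcal/mol in electronic energy above the complex of the two partners at B3LYP-D3(BJ)/def2-SVP in the gas phase. Right beside it stands a barrier of 16.3 kcal/mol in electronic energy above the complex of the two partners at ωB97M-V/def2-TZVP//B3LYP-D3(BJ)/def2-SVP in the gas phase.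

Do the two new bonds change in one movement, or one after the other? Along the path O8-C6 lags behind C5-C9. Counted bond by bond, C5-C9 is half changed at 37% of the stretch of the path in which the bonds change, and O8-C6 is half changed at 63% of that stretch.

What remains to look at is the same two pairs of atoms once more, with the energy beside them. In the calculation, 97% into the stretch of the path in which the bonds change, the electronic energy at B3LYP-D3(BJ)/def2-SVP in the gas phase stands at 24.6 kcal/mol below the complex of the two partners; C5-C9 is 1.52 Å long (bond order 0.97), O8-C6 is 1.63 Å long (0.80). The point at 97% of that stretch is not the path's end: its energy stands 8.1 kcal/mol above the minimum at the product end of the path. The step has a reaction energy in electronic energy between the minima at the two ends of the path at B3LYP-D3(BJ)/def2-SVP in the gas phase that comes to -32.7 kcal/mol. This step's reaction energy is better taken from ωB97M-V/def2-TZVP, which on the same geometries gives -43.2 kcal/mol.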